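The forecaster thought at once of a shift of a single carbon from one end of the isocyano group to the other. The structures show that much to anyone. In `C=[C:2](C(C)N)[N+:4]#[C-:7]` the alkene carbon C2 carries the isocyano group through N4, and the terminal carbon C7 bears the formal negative charge next to the formally positive N4. In `C=[C:2](C(C)N)[C:7]#[N:4]` the same C2 is attached to C7, and the nitrogen sits at the outer end as a cyano group. Two bonds change: C2-N4 breaks and C2-C7 forms. The three atoms C2, N4 and C7 make up a ring of three atoms at the transition state. The carbon bearing the methyl and amino groups stays attached to C2 on both sides of the arrow.

The forecaster reasoned that an alkene carbon should migrate with a smaller climb than a saturated one would need, because the neighbouring double bond should steady the positive character building on the bridging carbon. The amino group was thought to be too remote to take part directly. On that reasoning the forecaster expected a barrier somewhat under what it would assign to an alkyl migrant. The forecaster assumed that the cyano compound would lie well below the isocyano compound in energy, and it reasoned that such a release of energy should put the transition state early. From an early geometry the forecaster inferred that C2-N4 would be stretched only moderately, while the C2-C7 contact should still be the longer of the two. The forecaster pictured the triangle as keeping both distances near one another.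

Now to what the calculation gives for the triangle itself. At the start the calculation puts C2-N4 at 1.39 Å at the reactant end of the path. At the saddle point it finds lengths of 1.67 Å for C2-C7 and 1.78 Å for C2-N4 at the transition state, and the vibration that carries the molecule across has a single imaginary frequency of 404i cm-1. At the far end the calculation gives C2-C7 at 1.44 Å at the product end of the path.

How far have the two bonds gone at the top? A word on the measures used: charges are IAO charges and bond orders are Wiberg bond orders in the IAO basis, at B3LYP-D3(BJ)/def2-SVP. The calculation gives a C2-C7 bond order of 0.63 at the transition state and a C2-N4 bond order of 0.46. In terms of progress, on average the two forming and breaking bonds stand at 58% of their change in bond order. As for the course of the shift, along the path the bonds change in one stage. The charges on the three ring atoms at the saddle point come out as 0.10 e on C2 at the transition state, -0.19 e on N4 and -0.08 e on C7.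

With the geometry settled, the question is how high the climb is. On the convention: what follows is electronic energy at ωB97M-V/def2-TZVP on geometries from B3LYP-D3(BJ)/def2-SVP in the gas phase wherever nothing else is named, with each barrier counted from the minimum at the reactant end of the path. The calculation gives a barrier of 36.0 kcal/mol in electronic energy above the minimum at the reactant end of the path at ωB97M-V/def2-TZVP//B3LYP-D3(BJ)/def2-SVP in the gas phase. For the whole change from isocyano to cyano compound it gives a reaction energy of -18.8 kcal/mol in electronic energy between the minima at the two ends of the path at ωB97M-V/def2-TZVP//B3LYP-D3(BJ)/def2-SVP in the gas phase.

That leaves the four items of the forecast, one at a time. On the height of the climb: the blind forecast of 33.0 kcal/mol for the barrier in electronic energy above the minimum at the reactant end of the path at ωB97M-V/def2-TZVP//B3LYP-D3(BJ)/def2-SVP in the gas phase came out 3.0 kcal/mol too low. On the place of the saddle point along the path: the blind forecast that the transition state would be early does not hold: the transition state is central. On the forming bond: the blind forecast of 1.95 Å for C2-C7 at the transition state came out 0.28 Å too long. On the breaking bond: the forecast of 1.80 Å for C2-N4 came out 0.02 Å too long, which counts as a hit.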